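The forecaster looked at `C[S:2](C)=O.O=[N+]([O-])c1ccc([C:7](=[O:9])[O:1][OH:3])cc1>>C[S:2](C)(=O)=[O:3].O=[N+]([O-])c1ccc([C:7]([OH:9])=[O:1])cc1` and reasoned that the sulfur lone pair should attack O3 along the weak oxygen-oxygen bond. The step drawn here, read from left to right, is an oxidation of a sulfoxide to a sulfone by a peracid. Partner A is `C[S:2](C)=O`, which bears S2, and partner B is `[O:9]=[C:7]([O:1][OH:3])c1ccc([N+](=O)[O-])cc1`, which bears O1, O3, C7, H3 and O9.

As drawn, S2-O3 forms and H3-O9 forms, while O3-H3 breaks and O3-O1 breaks. On the acid side, O1-C7 rises to a double bond and C7-O9 drops to a single bond. The nitro group stands on the ring para to the carbon that bears C7.

The forecaster pictured H3 moving from O3 onto O9 so that the leaving group should depart as a neutral acid. The forecaster reasoned that the nitro group should pull electrons out of the ring and make O3 more electrophilic. That pull should ease the attack. The forecaster argued that partner A should be a weak nucleophile because its sulfur already bears one oxygen. That should make the attack harder. The forecaster guessed a figure for the barrier from these two opposing effects.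

For the geometry, the forecaster expected S2-O3 to be partly made at the transition state but still clearly unfinished. The forecaster expected H3 to stay on O3 with a slight stretch. It reasoned that the proton shift should trail the oxygen transfer and finish past the transition state. The forecaster judged the oxygen transfer to be midway and the proton transfer to be just starting, and it concluded that the transition state would be central.

Now to the calculation. The level is ωB97M-V/def2-TZVP//B3LYP-D3(BJ)/def2-SVP in the gas phase and the energies are given in enthalpy, unless something else is named; a barrier is counted from the complex of the two partners. The path has a single stage, and its saddle point carries a single imaginary frequency of 322i cm-1. Split into what each molecule pays, the 1.6 kcal/mol of electronic energy to distort partner A, the 21.2 kcal/mol of electronic energy to distort partner B and the electronic interaction energy of -19.1 kcal/mol between them add up to the barrier of 3.7 kcal/mol in electronic energy above the separated molecules at B3LYP-D3(BJ)/def2-SVP in the gas phase. The climb to quote comes out as a barrier of 17.7 kcal/mol in enthalpy above the complex of the two partners at ωB97M-V/def2-TZVP//B3LYP-D3(BJ)/def2-SVP in the gas phase. The blind forecast of 20.0 kcal/mol for the barrier in enthalpy above the complex of the two partners at ωB97M-V/def2-TZVP//B3LYP-D3(BJ)/def2-SVP in the gas phase lies 2.3 kcal/mol over the calculated value. The step as a whole carries a reaction energy in enthalpy between the minima at the two ends of the path at ωB97M-V/def2-TZVP//B3LYP-D3(BJ)/def2-SVP in the gas phase that comes to -81.5 kcal/mol.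

Next, the new bond to sulfur. The optimised structure has S2-O3 measuring 2.15 Å at the transition state. The forecast of 1.98 Å for S2-O3 is 0.17 Å shorter than the calculated value. The finished molecule has S2-O3 measuring 1.49 Å at the product end of the path.

The hydrogen comes next. The path opens with O3-H3 measuring 0.99 Å at the reactant end of the path and reaches O3-H3 measuring 1.00 Å at the transition state. The forecast of 1.03 Å for O3-H3 is 0.03 Å longer than the calculated value and counts as a hit. For the landing site of the hydrogen, O3-H3 at the transition state, 1.00 Å, is shorter than H3-O9, 1.71 Å. The peroxide link shows O3-O1 measuring 1.42 Å at the reactant end of the path and next O3-O1 measuring 1.77 Å at the transition state.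

Bond orders are Wiberg bond orders in the IAO basis and charges are IAO charges, at B3LYP-D3(BJ)/def2-SVP. Which way does charge run across the two molecules? The gap from the HOMO of partner A to the LUMO of partner B at B3LYP-D3(BJ)/def2-SVP, 2.8 eV, is smaller than the gap from the HOMO of partner B to the LUMO of partner A at B3LYP-D3(BJ)/def2-SVP, 9.1 eV, and partner A has given up 0.41 e of charge at the transition state. On single atoms, S2 shows a charge of 1.07 e on S2 at the reactant end of the path and next a charge of 1.29 e on S2 at the transition state. O1, the oxygen that stays on the acid, shows a charge of -0.16 e on O1 at the reactant end of the path and next a charge of -0.32 e on O1 at the transition state.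

The bonds of the acid part can be read at the saddle point too, where the calculation has O1-C7 with a bond order of 1.27 and C7-O9 with a bond order of 1.60. The motion across the saddle point is shared out like this: O3-O1 makes up 52% of the stretching of the four forming and breaking bonds in the imaginary mode, and S2-O3 makes up 47% of the stretching of the four forming and breaking bonds in the imaginary mode.

How far has each bond come? O3-O1 stands at 45% of its change in bond order at the transition state, and S2-O3 stands at 29% of its change in bond order. On the hydrogen's side, H3-O9 stands at 10% of its change in bond order, and O3-H3 stands at 4% of its change in bond order. The four forming and breaking bonds have made 22% of their change in bond order on average. The blind forecast that the transition state would be central does not hold: this is an early transition state.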